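Take the two drawings and read what sits on the reacting atoms. The ethyl member runs `CC/[CH:5]=[CH:8]/[CH:9]=[CH2:2].Clc1ccccc1[CH:3]=[O:1]>>CC[C@H:5]1[CH:8]=[CH:9][CH2:2][O:1][C@H:3]1c1ccccc1Cl`. The hydrogen member runs `[CH2:5]=[CH:8][CH:9]=[CH2:2].Clc1ccccc1[CH:3]=[O:1]>>Clc1ccccc1[C@H:3]1[CH2:5][CH:8]=[CH:9][CH2:2][O:1]1`. In the ethyl member C5, an end carbon of the diene, carries the ethyl group; in the hydrogen member C5 is a bare methylene end. The aldehyde is the same in both: C3 is its carbonyl carbon, and the aryl ring on C3 has a chlorine on the ring position next to the point of attachment. The change sits directly on a reacting atom, the carbon where a new bond forms to C3.

Which bonds must change? Two bonds form, C5-C3 and C2-O1, and a six-membered ring closes. C3-O1 drops to a single bond, C8-C9 rises to a double bond, and C5-C8 and C9-C2 drop to single bonds.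

What would you reason from these structures alone? The forecaster reasoned that an alkyl group on a diene terminus should raise the donor orbital of the diene and make C5-C3 form more willingly. The forecaster expected a penalty against this where two substituted centres meet in that bond. The forecaster argued that the ethyl contacts with the aryl ring and chlorine would add a further attraction. It judged that these gains would slightly outweigh the penalty. The forecaster concluded that the ethyl member would have the lower barrier, and it guessed the size of the gap as well.

Unless the sentence names something else, read every energy as electronic energy at ωB97M-V/def2-TZVP on geometries from B3LYP-D3(BJ)/def2-SVP in the gas phase and every barrier as measured from the separated molecules. On the direction of the effect, the blind forecast that the ethyl member would have the lower barrier does not hold: the barrier in electronic energy above the separated molecules at ωB97M-V/def2-TZVP//B3LYP-D3(BJ)/def2-SVP in the gas phase for the ethyl member, 24.9 kcal/mol, is higher than that for the hydrogen member, 23.3 kcal/mol. How wide is the gap between the two? The barrier in electronic energy above the separated molecules at ωB97M-V/def2-TZVP//B3LYP-D3(BJ)/def2-SVP in the gas phase of the ethyl member lies 1.6 kcal/mol above that of the hydrogen member. The blind forecast of 1.5 kcal/mol for the gap by which the ethyl member would lie below the other, both barriers taken in electronic energy above the separated molecules at ωB97M-V/def2-TZVP//B3LYP-D3(BJ)/def2-SVP in the gas phase, came out 3.1 kcal/mol too large.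

Now go to the transition states, where the reacting atoms form a ring of six atoms, endo in both members. Which bond do you look at to begin with? Take the one that forms at the atom carrying the ethyl group. C5-C3 at the transition state of the hydrogen member, 2.09 Å, is shorter than that bond at the transition state of the ethyl member, 2.17 Å. Then take the other new bond, at the opposite end of the diene. C2-O1 at the transition state of the hydrogen member, 1.96 Å, is longer than that bond at the transition state of the ethyl member, 1.90 Å.

By bond order is meant the Wiberg bond order in the IAO basis, at B3LYP-D3(BJ)/def2-SVP. With that in hand, how far has each bond come? C2-O1 and C5-C3 are about equally far along at the transition state of the ethyl member, and C5-C3 and C2-O1 are about equally far along at the transition state of the hydrogen member. Set side by side, the two members are about the same in the share of its change in bond order that C5-C3 has made and the share of its change in bond order that C2-O1 has made, all at the transition state. And the position of the saddle point along the path? The transition state is central in both members.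

Where does each reaction end? The reaction energy in electronic energy between the separate, relaxed molecules of the two sides at ωB97M-V/def2-TZVP//B3LYP-D3(BJ)/def2-SVP in the gas phase for the ethyl member, -25.3 kcal/mol, is higher than that for the hydrogen member, -26.5 kcal/mol.

Does the barrier go along with the C5-C3 distance at the transition state?

In this pair the lower barrier in electronic energy above the separated molecules at ωB97M-V/def2-TZVP//B3LYP-D3(BJ)/def2-SVP in the gas phase goes with the shorter C5-C3 distance at the transition state.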